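A: Start with the drawing, `CC(C)=[C:5]=[N:3]/[CH:8]=[CH:9]\N`. C5 is the middle carbon of a cumulated unit: on one side it is doubly bonded to a carbon that carries two methyl groups, on the other it is doubly bonded to N3. N3 is singly bonded to C8, C8 is doubly bonded to C9, and C9 carries the amino group.

B: And the product?

A: It is `CC(C)=[C:5]1[N:3]=[CH:8][CH:9]1N`. C5, N3, C8 and C9 stand in a four-membered ring. The dimethyl-substituted double bond stays outside the ring at C5, and the amino group stays on C9.

B: Then name the bonds.

A: C9-C5 forms. C8-C9 drops to a single bond. C8-N3 rises to a double bond. N3-C5 drops to a single bond. At the saddle point the reacting atoms make a ring of four atoms.

B: What would one expect from that alone?

A: The forecaster reasoned that only one sigma bond is made while the pi bonds shift, so it expected a single closure with nothing in between. The forecaster judged the small ring with its two double bonds to be costly, so the closure should gain no energy or cost some. From that it expected the saddle point to come late. The forecaster thought that the twisting motion of the two ends would add to the cost. It reasoned that the amino group on C9 would push electron density toward C5, and that this should bring the barrier down to a middling value.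

B: Conventions, then the path.

A: Two of them. For the energies, energies are given in electronic energy at B3LYP-D3(BJ)/def2-SVP in the gas phase, unless something else is named, and a barrier is counted from the minimum at the reactant end of the path. For the bonds, by bond order is meant the Wiberg bond order in the IAO basis.

B: Where do C9 and C5 stand at the start of the stretch?

A: In the calculation, at 1% of the stretch of the path in which the bonds change the electronic energy at B3LYP-D3(BJ)/def2-SVP in the gas phase is 38.2 kcal/mol above the minimum at the reactant end of the path, with C9-C5 at 2.40 Å (bond order 0.13).

B: How high is the top?

A: The path's own maximum gives a barrier in electronic energy above the minimum at the reactant end of the path at B3LYP-D3(BJ)/def2-SVP in the gas phase that comes to 52.9 kcal/mol. A single point on the same geometry gives a barrier in electronic energy above the minimum at the reactant end of the path at ωB97M-V/def2-TZVP//B3LYP-D3(BJ)/def2-SVP in the gas phase that comes to 50.0 kcal/mol.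

B: Set that against the number proposed beforehand.

A: The blind forecast of 29.0 kcal/mol for the barrier in electronic energy above the minimum at the reactant end of the path at B3LYP-D3(BJ)/def2-SVP in the gas phase lies 23.9 kcal/mol under the calculated value.

B: Where on the stretch is that top?

A: Along the computed path, the transition state lies at 41% of the stretch of the path in which the bonds change. For the new bond itself, C9-C5 is half changed at 44% of that stretch.

B: So what of its position?

A: On that question, the blind forecast that the transition state would be late does not hold: judged by how far the bond changes have come, the transition state is central.

B: Now look past the top, at the same pair of atoms.

A: On the product side, at 74% of the stretch of the path in which the bonds change the electronic energy at B3LYP-D3(BJ)/def2-SVP in the gas phase is 41.0 kcal/mol above the minimum at the reactant end of the path, with C9-C5 at 1.88 Å (bond order 0.80).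

B: And the course of the path as a whole?

A: As to its shape, the blind forecast that the path would run in one stage holds: along the path the bonds change in one stage.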